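How high is the barrier of the step `Br[C:4]([CH:7]=[CH2:3])=[CH2:5].CC/[CH:1]=[N:8]/C>>CC[C@H:1]1[CH2:5][C:4](Br)=[CH:7][CH2:3][N:8]1C`, how long are its two forming bonds at the transition state, and where on the path does that transition state lie?

The forecaster saw the structures, the bonds that change, the level and the medium, and it saw no number of the calculation. The step drawn here, read from left to right, is a hetero-Diels-Alder reaction of a diene with a heterodienophile. Partner A is `[CH2:3]=[CH:7][C:4](=[CH2:5])Br`, which bears C3, C4, C5 and C7, and partner B is `CC/[CH:1]=[N:8]/C`, which bears C1 and N8. Read off the drawn structures, C5 of partner A joins C1 of partner B, and C3 joins N8. Two bonds form, C5-C1 and C3-N8. C1-N8 drops to a single bond, C5-C4 and C7-C3 drop to single bonds, and C4-C7 rises to a double bond. The drawn product is a six-membered ring of C1, C5, C4, C7, C3 and N8 that keeps bromine on C4, ethyl on C1 and methyl on N8.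

The forecaster reasoned that partner B was neutral and unactivated, with no acid on the nitrogen and no withdrawing group on C1. It thought the halogen on partner A would be only mildly withdrawing by induction. The forecaster concluded that polarization was missing on both sides and that the climb should be harder than for an activated carbonyl or iminium partner. The two forming bonds were expected to be unequal. The forecaster reasoned that the lowest empty orbital of partner B would be largest at carbon. It also thought that C5 would carry more of the reactive orbital density. C5-C1 was therefore expected to be the shorter forming bond. C3-N8 was expected to be the longer one because nitrogen would be a poorer acceptor. The forecaster inferred from these unequal bonds that the transition state would sit at a central position between reactants and product.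

Now the calculation. The path has a single stage. Unless something else is named, an energy here is an electronic energy at B3LYP-D3(BJ)/def2-SVP in the gas phase and a barrier is counted from the separated molecules. This step's numbers are for its endo transition state, which lies above the exo one. For the climb, the calculation gives a 19.4 kcal/mol barrier at B3LYP-D3(BJ)/def2-SVP in the gas phase, in electronic energy, above the separated molecules. The blind forecast of 27.0 kcal/mol for the barrier in electronic energy above the separated molecules at B3LYP-D3(BJ)/def2-SVP in the gas phase turned out 7.6 kcal/mol too high. For the step as a whole, the computed result is a -34.2 kcal/mol reaction energy at B3LYP-D3(BJ)/def2-SVP in the gas phase, in electronic energy, between the separate, relaxed molecules of the two sides.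

Next comes the geometry of the saddle point, starting with the carbon-carbon contact. The optimised structure has C5-C1 at 2.26 Å at the transition state. The forecast of 2.15 Å for C5-C1 turned out 0.11 Å too short, which counts as a hit. The contact at nitrogen comes next, and here the optimised structure has C3-N8 at 2.02 Å. The forecast of 2.45 Å for C3-N8 turned out 0.43 Å too long. The guess that C5-C1 would be the shorter forming bond does not hold. For scale, the path ends with C5-C1 at 1.55 Å at the product end of the path and C3-N8 at 1.45 Å.

How far have the bonds come? The charges are IAO charges and the bond orders are of Wiberg's kind, in the IAO basis. The bond order of C5-C1 at the transition state, 0.35, is smaller than that of C3-N8, 0.45. Within partner A, the computed values are a C4-C7 bond order of 1.38 at the transition state, a C5-C4 bond order of 1.47 and a C7-C3 bond order of 1.43. Partner B contributes a C1-N8 bond order of 1.51. Measured against the whole path, C5-C1 stands at 36% of its change in bond order, and C3-N8 stands at 44% of its change in bond order. On average the two forming bonds stand at 40% of their change in bond order. The blind forecast that the transition state would be central does not hold: the saddle point is early.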